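The question is what changes, at the barrier and at the transition state, when the group on the aldehyde carbon in this addition to a bromofuran is difluoromethyl in place of acetoxymethyl. As drawn, the acetoxymethyl member is `Br[c:6]1o[cH:1][cH:4][cH:3]1.CC(=O)OC[CH:2]=[O:8]>>CC(=O)OC[C@@H:2]1[C@:6]2(Br)O[C@@H:1]([CH:4]=[CH:3]2)[O:8]1`. The furan `Br[c:6]1[cH:3][cH:4][cH:1]o1` bears bromine on C6, and C1 on the other side of the ring oxygen bears hydrogen. The aldehyde partner `CC(=O)OC[CH:2]=[O:8]` has its acetoxymethyl group on the carbonyl carbon C2, and the partner of the other member, `[O:8]=[CH:2]C(F)F`, has a difluoromethyl group on that same atom. C2 gains a bond in this reaction: C6-C2 forms, and C1-O8 forms as well. Along the way C2-O8 drops to a single bond, C3-C4 rises to a double bond, and C6-C3 and C4-C1 each drop to a single bond. The one change stands directly on a reacting atom, and the furan is identical in both members.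

The forecaster reasoned that a more electron-poor aldehyde carbon would give a smaller barrier. It thought the two fluorines would pull strongly on the carbonyl through a single bond. It judged that the ester oxygen would act more weakly, mistakenly placing it one carbon further off, when it stands on the carbon next to C2 just as the fluorines do. The forecaster expected the difluoromethyl member to have the lower barrier, and it guessed a size for the gap.

The level is ωB97M-V/def2-TZVP//B3LYP-D3(BJ)/def2-SVP in the gas phase, the energies are given in electronic energy and a barrier is counted from the separated molecules, unless something else is named. As to the ranking of the two members, the blind forecast that the difluoromethyl member would have the lower barrier holds: the barrier in electronic energy above the separated molecules at ωB97M-V/def2-TZVP//B3LYP-D3(BJ)/def2-SVP in the gas phase for the difluoromethyl member, 20.6 kcal/mol, is lower than that for the acetoxymethyl member, 24.9 kcal/mol. The blind forecast of 3.0 kcal/mol for the gap by which the difluoromethyl member would lie below the other, both barriers taken in electronic energy above the separated molecules at ωB97M-V/def2-TZVP//B3LYP-D3(BJ)/def2-SVP in the gas phase, came out 1.3 kcal/mol too small, which counts as a hit. In the calculation, the barrier in electronic energy above the separated molecules at ωB97M-V/def2-TZVP//B3LYP-D3(BJ)/def2-SVP in the gas phase of the acetoxymethyl member lies 4.3 kcal/mol above that of the difluoromethyl member.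

Now the transition states. The acetoxymethyl member shows an exo arrangement with the reacting atoms in a ring of six atoms, and the difluoromethyl member shows an exo arrangement with a ring of six atoms as well. Charges are IAO charges and bond orders are Wiberg bond orders in the IAO basis, at B3LYP-D3(BJ)/def2-SVP. The atom to ask about is C2, the carbon that carries the group and the end of C6-C2. The charge on C2 at the transition state of the difluoromethyl member, 0.10 e, is more negative than that at the transition state of the acetoxymethyl member, 0.13 e. Moving to the progress of the bonds and the other reacting atoms, the two members are about the same in the mean share of their change in bond order that the two forming bonds have made, the charge on C6, the charge on C1, the charge on O8 and the synchronicity, all at the transition state. On the position along the path, the transition state is central in both members.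

The step ends at the bridged acetal, `FC(F)[C@H]1O[C@@H]2C=C[C@@]1(Br)O2` for the difluoromethyl member and `CC(=O)OC[C@H]1O[C@@H]2C=C[C@@]1(Br)O2` for the acetoxymethyl member. For these two ends of the path, the reaction energy in electronic energy between the separate, relaxed molecules of the two sides at ωB97M-V/def2-TZVP//B3LYP-D3(BJ)/def2-SVP in the gas phase for the difluoromethyl member, -4.8 kcal/mol, is lower than that for the acetoxymethyl member, -1.4 kcal/mol. Last, for the level of the geometries, the barrier in electronic energy above the separated molecules at B3LYP-D3(BJ)/def2-SVP in the gas phase for the acetoxymethyl member, 22.9 kcal/mol, is higher than that for the difluoromethyl member, 18.3 kcal/mol.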